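Which bonds have to be made and broken in `C[C:6]1(C)[C:1](=O)[O:4][C@@H:3]1c1ccccc1F>>C[C:6](C)=[CH:3]c1ccccc1F.O=[C:1]=[O:4]`? Two bonds have to break, C6-C1 and C3-O4, and two have to become double bonds, C6-C3 and O4-C1. As drawn, from left to right, this step is a loss of carbon dioxide from a beta-lactone ([2+2] cycloreversion to an alkene).

What is the molecule on the left? It is a ring of four atoms: C6 is bonded to C1, C1 to O4, O4 to C3, and C3 back to C6. Now look at what each ring atom carries. C6 bears two methyl groups and no hydrogen. C1 is the carbonyl carbon, with a double bond to an oxygen outside the ring. O4 is the ring oxygen and carries nothing further. C3 bears one hydrogen and an aromatic ring, and it is the one stereocentre of the molecule. On that aromatic ring, the fluorine stands on the carbon next to the one bonded to C3.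

What happens to the four-membered ring? C6-C1 breaks and C3-O4 breaks, and these two bonds lie on opposite sides of the ring. That divides it into two fragments: C1 and O4 with the carbonyl oxygen, and C6 and C3 with their substituents. The methyl groups, the aromatic ring and the fluorine take no part: none of their bonds stands among those that change.

What is new on the right? There are two molecules, `C[C:6](C)=[CH:3]c1ccccc1F` and `O=[C:1]=[O:4]`. In the alkene, C6-C3 is a double bond, C6 keeps its two methyl groups, and C3 is a stereocentre no longer. In carbon dioxide, C1 has a double bond to each of its two oxygens, and O4 is one of them.

Counted from the reactant at its lowest located minimum; in this class one molecule passes through the saddle point; all at B3LYP-D3(BJ)/def2-SVP, geometries and harmonic frequencies too, as an ideal gas at 298.15 K and 1 atm. Added here are the changes in zero-point energy and thermal enthalpy and the entropy term, which is minus the temperature times the change in entropy. A correction of -3.6 kcal/mol leads from 38.5 kcal/mol in electronic energy to 34.9 kcal/mol in free energy. One molecule keeps its translation and nearly all its rotation: the entropy term alone comes to -1.4 kcal/mol. 170 reactions counted for the class: a median correction of -2.9 kcal/mol, four in five between -3.4 kcal/mol and -2.3 kcal/mol; here it lies under that range. Among these reactions a correction of -2.9 kcal/mol brought the electronic barrier to the one in free energy, within a margin of 0.6 kcal/mol, in at least four cases in five. 38.5 kcal/mol less 2.9 kcal/mol leaves 35.6 kcal/mol; computed: 34.9 kcal/mol; the gap, 0.7 kcal/mol, lies outside the margin. This step's electronic barrier is better taken from ωB97M-V/def2-TZVP, which on the same geometries gives 45.5 kcal/mol.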